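`C[O:8][C:1](=O)[O:9][C:2]#N`

Begin with the groups as drawn around the reacting atoms: the carbonyl carbon C1 carries a methoxy group through O8 and a cyano group through O9, with C2 as the cyano carbon, in `C[O:8][C:1](=O)[O:9][C:2]#N>>C[O:8][C:2]#N.O=[C:1]=[O:9]`. In this step, as in every member of its class, a carbon-oxygen bond forms, two carbon-oxygen bonds break and a carbon-oxygen single bond becomes a double bond; the members are steps that start from one molecule, all from two public data sets and recomputed here. The sorting looks at the changing bonds and at which of them share an atom, at nothing beyond in the molecule; the members hold up to 10 non-hydrogen atoms.

What is your starting molecule, then? It is one molecule, `C[O:8][C:1](=O)[O:9][C:2]#N`, methyl cyano carbonate, a carbonate with two different ends. Which atoms do you watch? Four of them: C1, O8, O9 and C2. C1 has a third oxygen, drawn with a double bond and bearing no label. O8 and O9 are each drawn with single bonds to C1, and C2 has a triple bond to nitrogen.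

What has to change at C2? The bond O9-C2 breaks and the new bond O8-C2 forms. And at C1? There C1-O8 breaks and C1-O9 rises to a double bond. Where do these four atoms stand at the saddle point? The reacting atoms form a ring of four atoms there, in the order O8, C1, O9, C2. What do you have at the end? Two molecules: in `C[O:8][C:2]#N`, methyl cyanate, O8 now bears C2 in place of C1, and `O=[C:1]=[O:9]` is carbon dioxide, with C1 bearing two double bonds to oxygen.

B3LYP-D3(BJ)/def2-SVP for energies, geometries and harmonic frequencies alike, an ideal gas at 298.15 K and 1 atm; in this class one molecule passes through the saddle point, and barriers count from the minimum at the reactant end of the path. The Gibbs free energy of activation is the electronic barrier plus the changes in zero-point energy and thermal enthalpy, plus the entropy term, which is minus the temperature times the change in entropy. For this step the calculation gives 56.6 kcal/mol in electronic energy and 55.3 kcal/mol in free energy: its correction is -1.3 kcal/mol. Four in five of 110 counted steps of the class show a correction from -3.4 kcal/mol to -0.9 kcal/mol, median -2.1 kcal/mol; this step's correction lies inside that range. With only the electronic barrier of a further step in hand: take off 2.1 kcal/mol, keep 1.3 kcal/mol as margin; at least four of five counted steps lay inside. Applied here the rule yields 54.5 kcal/mol, the calculation 55.3 kcal/mol; that leaves 0.8 kcal/mol, which is inside the margin.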